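Bonds to make in `CC[N+:1](=[CH2:8])[O-:7].N#C[C:5](C#N)=[CH2:6]>>CC[N:1]1[CH2:8][C:5](C#N)(C#N)[CH2:6][O:7]1`: C8-C5 and O7-C6. Bonds to break outright: none as drawn. C8-N1 drops to a single bond and C5-C6 drops to a single bond, so both of those atom pairs stay joined.

Now the two molecules. The nitrone is `[CH2:8]=[N+:1]([O-:7])CC`: N1 carries the ethyl group, a double bond to the methylene end C8 and a single bond to O7, with a formal plus charge on N1 and a formal minus charge on O7. The alkene is `[CH2:6]=[C:5](C#N)C#N`, with both cyano groups on C5 and a plain methylene end, C6.

Which end goes to which? The product settles that as drawn: `CC[N:1]1[CH2:8][C:5](C#N)(C#N)[CH2:6][O:7]1`. C8 ends up on C5, the carbon with the two cyano groups, and O7 ends up on the methylene carbon C6. The ring runs N1, C8, C5, C6, O7 and back to N1, with N1 and O7 still bonded to each other. The nitrone gives the ring C8, N1 and O7, and the alkene gives it C5 and C6. Every ring bond is single as drawn, and the formal charges on N1 and O7 are gone. C5 now has four carbon neighbours: C8, C6 and the two cyano carbons. The ethyl group stays on N1, both cyano groups stay on C5 with their triple bonds, and no hydrogen changes place. C8-C5 and O7-C6 form in the same step, and at its saddle point the reacting atoms form a ring of five atoms: N1, C8, C5, C6 and O7.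

No structure was relaxed in a solvent: each number there rests on single points at the gas-phase geometries and is set against the gas phase; energies are electronic, at B3LYP-D3(BJ)/def2-SVP, the barrier counted from the complex of the two partners; 0.5 kcal/mol or less counts as about the same. The calculation gives this step a barrier of 7.4 kcal/mol in the gas phase. In acetonitrile the conductor-like model lowers the barrier by 3.0 kcal/mol and SMD lowers it by 3.9 kcal/mol. In toluene the conductor-like model lowers the barrier by 1.5 kcal/mol and SMD lowers it by 1.8 kcal/mol. Acetonitrile leaves the barrier 1.5 kcal/mol below where toluene leaves it, both in the conductor-like model. By charge is meant the IAO charge. The labelled atoms are N1, C8 and O7 of the nitrone and C5 and C6 of the alkene, where C8-C5 and O7-C6 form and C8-N1 and C5-C6 drop to single bonds. The labelled atoms bear 0.31 e less charge, whatever its sign, at the transition state than at the reactant end of the path. Take 100 steps computed alike whose labelled atoms bear over 0.10 e less charge, signs aside, at the transition state: acetonitrile in the conductor-like model lowers the barrier in 31 of them, leaves it about the same in 35 and raises it in 34; this step is among the 31 with the lower barrier; in SMD acetonitrile lowers this step's barrier.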